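`CC[S@:8](=O)c1c(F)c(F)c(F)c(F)c1F.C[C:4](=[O:6])[O:5][OH:3]`

Two bonds have to be made, S8-O3 and H3-O6, and two have to be broken, O3-H3 and O3-O5. The step runs as `CC[S@:8](=O)c1c(F)c(F)c(F)c(F)c1F.C[C:4](=[O:6])[O:5][OH:3]>>CC[S@:8](=O)(c1c(F)c(F)c(F)c(F)c1F)=[O:3].C[C:4]([OH:6])=[O:5]`. On the left, S8 carries an ethyl group, a pentafluorophenyl ring and one oxygen atom. The second molecule joins a methyl group and O6 to C4, and C4 continues through O5 and O3 to H3. On the right, S8 carries two oxygen atoms, and the new one is O3. In the drawing, S8 keeps its ethyl group, its ring and its first oxygen atom. H3 passes from O3 to O6. What remains of the peracid is the acid drawn on the right, in which O6 bears the former H3 and O5 is the carbonyl oxygen. At C4, O5-C4 rises to a double bond and C4-O6 drops to a single bond.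

The step drawn here, read from left to right, is an oxidation of a sulfoxide to a sulfone by a peracid.

What the drawing leaves open is how these changes are spread along the path. Throughout, the level is B3LYP-D3(BJ)/def2-SVP in the gas phase and the energies are given in electronic energy, unless something else is named; a barrier is counted from the complex of the two partners. Bond orders are Wiberg bond orders in the IAO basis.

O3 is the atom to watch, through its contacts to S8, O5 and H3. At 27% of the stretch of the path in which the bonds change the electronic energy at B3LYP-D3(BJ)/def2-SVP in the gas phase is 17.0 kcal/mol above the complex of the two partners, with S8-O3 at 2.20 Å (bond order 0.23), H3-O6 at 1.65 Å (0.14), O3-H3 at 1.00 Å (0.72), O3-O5 at 1.68 Å (0.67).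

Where does the transition state lie on the path? The transition state comes at 42% of the stretch of the path in which the bonds change. The climb to it comes out as an 18.7 kcal/mol barrier in electronic energy above the complex of the two partners at B3LYP-D3(BJ)/def2-SVP in the gas phase. Beside it stands a 27.5 kcal/mol barrier in electronic energy above the complex of the two partners at ωB97M-V/def2-TZVP//B3LYP-D3(BJ)/def2-SVP in the gas phase.

How far have the four bonds come at the transition state? The four forming and breaking bonds have made 27% of their change in bond order at the transition state, on average: by that measure (under 40% early, over 60% late) it is early; where it lies on the way, in per cent of the stretch, is another measure. How does O3-O5 stand there against S8-O3 and O3-H3? At the transition state, O3-O5 is further along than S8-O3, and O3-O5 is further along than O3-H3 at the transition state. And how do S8-O3 and O3-H3 compare at that point? At the transition state, S8-O3 is further along than O3-H3. How does H3-O6 stand against O3-O5 there? At the transition state, H3-O6 is less advanced than O3-O5.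

The path runs in one stage. Do the bonds change together or one after the other? Along the path S8-O3 lags behind O3-O5, and along the path O3-O5 changes before H3-O6. And O3-H3 against O3-O5? Along the path O3-H3 lags behind O3-O5. On the stretch, O3-O5 reaches half of its change at 43% of the stretch of the path in which the bonds change, and S8-O3 reaches half of its change at 60% of that stretch. At H3, along the path H3-O6 and O3-H3 change together.

The atoms to look at now are S8 and H3, the one holding O3 and the other passing to O6. At 98% of the stretch of the path in which the bonds change the electronic energy at B3LYP-D3(BJ)/def2-SVP in the gas phase is 25.2 kcal/mol below the complex of the two partners, with S8-O3 at 1.62 Å (bond order 1.02), H3-O6 at 1.00 Å (0.70), O3-H3 at 1.60 Å (0.16), O3-O5 at 2.29 Å (0.03).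

At 98% of that stretch the path is not yet at its end: the energy there lies 32.3 kcal/mol above the minimum at the product end of the path. The step comes with a reaction energy of -57.5 kcal/mol in electronic energy between the minima at the two ends of the path at B3LYP-D3(BJ)/def2-SVP in the gas phase. A basis as small as def2-SVP describes oxidised sulfur poorly. On the same geometries the more reliable ωB97M-V/def2-TZVP gives this step a reaction energy of -72.4 kcal/mol.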